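`N#Cc1ccc([C@@:4]2(c3ccccc3)[CH2:8][C:9](=O)[O:3]2)cc1>>N#Cc1ccc([C:4](c2ccccc2)=[CH2:8])cc1.O=[C:9]=[O:3]`

`O=[C:9]1[CH2:8][C@:4](c2ccccc2)(c2ccccc2F)[O:3]1>>O=[C:9]=[O:3].Fc1ccccc1[C:4](c1ccccc1)=[CH2:8]`

One class holds both reactions shown: taken from left to right as drawn, either one is a loss of carbon dioxide from a beta-lactone ([2+2] cycloreversion to an alkene).

What stays the same in both reactions is the set of atoms whose bonds change. The left-hand side of each reaction is a single molecule, a four-membered lactone ring. In the 4-cyanophenyl member and the 2-fluorophenyl member alike, the ring runs from the carbonyl carbon C9 through the ring oxygen O3 to the quaternary carbon C4, on to the methylene carbon C8 and back to C9. The right-hand side of each reaction holds two separate molecules: carbon dioxide, made up of C9, O3 and the carbonyl oxygen of the lactone, and an alkene with C4 and C8 as its doubly bonded carbons. Two bonds of the ring are gone on the right-hand side: C8-C9 breaks and C4-O3 breaks. C8-C4 rises to a double bond, and O3-C9 rises to a double bond. The one group that is changed from one member to the other is the aryl group on C4, which also bears a phenyl group. The 4-cyanophenyl member has a cyano group on the ring carbon opposite the point of attachment; the 2-fluorophenyl member has a fluorine atom on the ring carbon next to the point of attachment. On both sides the aryl group stands directly on C4, an atom whose bonds change, with the cyano group or the fluorine atom further off in that ring.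

One definition serves both members: right-hand side less left-hand side, taken between the separate, relaxed molecules of the two sides; two reaction energies within 1.0 kcal/mol of each other are too close to call; otherwise the more negative one is named as the lower; the level B3LYP-D3(BJ)/def2-SVP and electronic energy are common to the four reaction energies; the four numbers rest on the structures optimised in the gas phase.

The 4-cyanophenyl member's reaction energy in the gas phase amounts to -12.5 kcal/mol, the 2-fluorophenyl member's to -9.8 kcal/mol; the difference comes to 2.7 kcal/mol, and the lower value belongs to the 4-cyanophenyl member.

The 4-cyanophenyl member has a reaction energy of -9.8 kcal/mol in a conductor-like polarizable continuum model of acetonitrile, the 2-fluorophenyl member one of -8.8 kcal/mol: too close to call, the difference being 1.0 kcal/mol.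

The 2-fluorophenyl member's reaction energy less the 4-cyanophenyl member's equals the energy of an exchange on paper, in which the 2-fluorophenyl member's reaction runs forwards and the 4-cyanophenyl member's backwards.

Between the gas phase and the conductor-like model of acetonitrile the shifts in reaction energy are +2.7 kcal/mol for the 4-cyanophenyl member, +1.0 kcal/mol for the 2-fluorophenyl member; the difference reads +2.7 kcal/mol in the gas phase and +1.0 kcal/mol in the conductor-like model of acetonitrile and so changes by 1.7 kcal/mol.

Within the class (196 counted pairs from 106 reactions), signs aside, the median is 2.7 kcal/mol for a reaction energy's shift and 0.6 kcal/mol for a difference's change, and 1.0 kcal/mol bounds the change in eight pairs out of ten; for the 140 pairs that can be ranked in the gas phase, the ranking in the conductor-like model of acetonitrile is the same in 120, reversed in none and too close to call in 20; this pair was itself counted.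

For one more pair from the class, take the difference in the conductor-like model of acetonitrile to be its value in the gas phase: within 1.0 kcal/mol of that value eight times out of ten; the lower member stays the lower in 120 of 140 pairs that can be ranked; the 0.6 kcal/mol of a difference compares with 2.7 kcal/mol for a reaction energy on its own: at least double; the accuracy of the continuum model is not what these counts test.

The rule, applied to this pair, misses by 1.7 kcal/mol, outside the 1.0 kcal/mol allowed; in the gas phase the lower reaction energy belongs to the 4-cyanophenyl member; in the conductor-like model of acetonitrile the call is too close.

How often such an estimate holds was counted on some computed cases of the class; for further cases it may hold less often.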